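`O=c1o[cH:4][c:7](C(F)(F)F)[cH:9][cH:6]1.[CH:3]#[CH:1]>>O=C1O[C@@H:4]2[C:7](C(F)(F)F)=[CH:9][C@H:6]1[CH:3]=[CH:1]2`

`O=c1o[cH:4][c:7](C(F)(F)F)[cH:9][cH:6]1.Br[C:3]#[CH:1]>>O=C1O[C@@H:4]2[C:7](C(F)(F)F)=[CH:9][C@H:6]1[C:3](Br)=[CH:1]2`

The pair shown is made of two reactions of a single class: each time, from left to right as drawn, a Diels-Alder reaction of a 2-pyrone with an alkyne.

Same in the hydrogen member and the bromo member: the left-hand side holds the pyrone, a ring of carbons with an oxygen among them, next to an alkyne. Note the ring's layout. The ring oxygen is bonded to C4, the carbonyl carbon is bonded to C6, and the trifluoromethyl group sits on C7. The alkyne carbons are C3 and C1. On the right-hand side each member has one bridged molecule, with the ring oxygen and carbonyl carbon now forming a bridge between C4 and C6. Two bonds form, C6-C3 and C4-C1. As drawn, no connection between two atoms is gone. C3-C1 is drawn triple on the left and double on the right. C9-C7 rises to a double bond. C6-C9 and C7-C4 each drop to a single bond. The one group that is changed sits on C3: a hydrogen atom in the hydrogen member, a bromine atom in the bromo member. On the left, C3 is an end of the alkyne. On the right, it is bonded to C6 and is an end of the double bond to C1. On each side, then, the group stands directly on an atom whose bonds change.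

The same structures, those optimised at B3LYP-D3(BJ)/def2-SVP, are used at both levels; the four reaction energies are electronic energies, computed for the gas phase; one definition serves both members: right-hand side less left-hand side, taken between the separate, relaxed molecules of the two sides; which member has the lower, that is the more negative, reaction energy is said only for differences above 1.0 kcal/mol.

The hydrogen member's reaction energy at B3LYP/def2-SVP amounts to -33.5 kcal/mol, the bromo member's to -35.9 kcal/mol: the bromo member is lower in reaction energy by 2.4 kcal/mol.

The hydrogen member has a reaction energy of -39.7 kcal/mol at B3LYP-D3(BJ)/def2-SVP, the bromo member one of -43.9 kcal/mol; the difference comes to 4.2 kcal/mol, and the lower value belongs to the bromo member.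

The difference, the bromo member's reaction energy less the hydrogen member's, is what a formal exchange would cost or give: the bromo member's reaction forwards together with the hydrogen member's backwards.

The step from B3LYP/def2-SVP to B3LYP-D3(BJ)/def2-SVP changes the reaction energy of the hydrogen member by -6.2 kcal/mol and that of the bromo member by -8.0 kcal/mol; the difference was -2.4 kcal/mol and becomes -4.2 kcal/mol: a change of 1.8 kcal/mol.

From 320 reactions of this class 550 pairs were formed and counted: signs aside, the median is 8.9 kcal/mol for a reaction energy's shift and 1.2 kcal/mol for a difference's change, and 2.3 kcal/mol bounds the change in eight pairs out of ten; a lower member can be named at B3LYP/def2-SVP in 433 pairs: at B3LYP-D3(BJ)/def2-SVP the same member is lower in 377, the other in 4, and the call is too close in 52; the pairs counted for the class include this pair.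

Given a further pair from this class, the difference at B3LYP-D3(BJ)/def2-SVP can be put equal to the one at B3LYP/def2-SVP, a rule that is off by 2.3 kcal/mol or less eight times out of ten; in 377 of the 433 ranked pairs the lower member stays the same; for a single reaction energy the median shift is 8.9 kcal/mol: at least twice a difference's 1.2 kcal/mol; what is measured is the change of level, not the error of either level.

Held against that rule, this pair's difference changes by 1.8 kcal/mol, within the rule's 2.3 kcal/mol; the ranking is the same both times: the bromo member lies lower at B3LYP/def2-SVP and at B3LYP-D3(BJ)/def2-SVP.

How often such an estimate holds was counted on some computed cases of the class; for further cases it may hold less often.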